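Three bonds have to be made or broken in `COC(OC)[C:5]1=[CH:4][CH2:7]N(C)[CH2:6]1>>COC(OC)[c:5]1[cH:4][cH:7]n(C)[cH:6]1.[H][H]`: H7-H6 forms, H7-C7 breaks and C6-H6 breaks. The step drawn here, read from left to right, is a loss of dihydrogen from a five-membered ring (a 1,4-elimination across the ring).

The reactant is `COC(OC)[C:5]1=[CH:4][CH2:7]N(C)[CH2:6]1`, a five-membered ring of four carbons and one nitrogen. In ring order the atoms are the nitrogen, C7, C4, C5 and C6. The nitrogen carries a methyl group and is bonded to both C7 and C6. C7 and C6 are the two ring methylene carbons, each with two hydrogens. H7 is one of the pair on C7, and H6 is one of the pair on C6. The other hydrogen on each of these carbons stays in place. The ring's one double bond joins C4 and C5. C4 bears one hydrogen. C5 bears none; it carries the dimethoxymethyl group, a single carbon with two methoxy groups and one hydrogen. None of the bonds in that group or in the methyl group on nitrogen stands among those that change.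

Three carbon-carbon bonds of the ring change in the same step: C7-C4 rises to a double bond, C5-C6 rises to a double bond, and C4-C5 drops to a single bond. What is new in `COC(OC)[c:5]1[cH:4][cH:7]n(C)[cH:6]1`, a pyrrole, is a ring with two carbon-carbon double bonds, and C7 and C6 now bear one hydrogen each. The other product is `[H][H]`, a molecule of dihydrogen made from H7 and H6.

In this class one molecule passes through the saddle point; level, geometries and harmonic frequencies: B3LYP-D3(BJ)/def2-SVP, gas phase; both barriers count from the reactant at its lowest located minimum. Vibrations keep half a quantum each even at absolute zero: the zero-point energy; its change on the way to the saddle point goes into the barrier. This reaction's barrier: 44.7 kcal/mol in electronic energy, 40.3 kcal/mol with zero-point energy; the correction is -4.4 kcal/mol. Over 159 counted reactions of the class: a median of -4.6 kcal/mol, -5.1 kcal/mol to -4.5 kcal/mol for four in five. A margin of 0.5 kcal/mol around the electronic barrier less 4.6 kcal/mol took in at least four in five of these reactions: keep it for a further reaction. 44.7 kcal/mol less 4.6 kcal/mol leaves 40.1 kcal/mol; computed: 40.3 kcal/mol; the gap, 0.2 kcal/mol, lies inside the margin.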